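`[CH3:8][OH:6].COC(=O)CC(C)(C)[CH:5]=[O:2]>>[CH2:8]=[O:6].COC(=O)CC(C)(C)[CH2:5][OH:2]`

`[CH3:8][OH:6].CC(C)(c1ccccn1)[CH:5]=[O:2]>>[CH2:8]=[O:6].CC(C)(c1ccccn1)[CH2:5][OH:2]`

As drawn, from left to right, either reaction is an uncatalysed transfer of two hydrogens from an alcohol to a carbonyl group.

What stays the same in both reactions is the hydrogen source and the aldehyde end that takes up the hydrogens. Methanol brings C8, which carries H8, and O6, which carries H6. The aldehyde group of the partner is C5 double-bonded to O2. Two bonds form, H8-C5 and H6-O2, and two break, H8-C8 and O6-H6. H8 passes from carbon to carbon and H6 from oxygen to oxygen. C8-O6 rises to a double bond, and C5-O2 drops to a single bond. In each aldehyde, C5 is attached to a quaternary carbon that also carries two methyl groups, and the remaining substituent on that carbon is the one group that is changed. In the (methoxycarbonyl)methyl member it is a methylene linked to a methyl ester; in the 2-pyridyl member it is a pyridine ring, attached through the ring carbon next to the nitrogen. Either group stands on the carbon next to C5, and on no atom that gains or loses a bond. The products are formaldehyde, from C8 and O6, and a primary alcohol with the carbon skeleton of its aldehyde, in which C5 carries the former H8 and O2 carries the former H6.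

Electronic energy and the gas phase hold for every barrier here; a gap is called only where it is larger than 1.0 kcal/mol; one set of geometries, from B3LYP-D3(BJ)/def2-SVP, serves both levels; a barrier means, for both members, the height above the separated molecules.

The barriers at B3LYP-D3(BJ)/def2-SVP are 18.1 kcal/mol for the (methoxycarbonyl)methyl member and 19.7 kcal/mol for the 2-pyridyl member; between the two lies a gap of 1.6 kcal/mol, the (methoxycarbonyl)methyl member being the lower.

For the (methoxycarbonyl)methyl member the barrier at ωB97M-V/def2-TZVP is 28.4 kcal/mol, for the 2-pyridyl member it is 28.7 kcal/mol: 0.3 kcal/mol apart, and so too close to call.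

Between B3LYP-D3(BJ)/def2-SVP and ωB97M-V/def2-TZVP the two barriers move by +10.3 kcal/mol (the (methoxycarbonyl)methyl member) and +9.0 kcal/mol (the 2-pyridyl member); with its sign, as the 2-pyridyl member's barrier less the (methoxycarbonyl)methyl member's, the gap reads +1.6 kcal/mol and then +0.3 kcal/mol: a move of 1.3 kcal/mol.

For the 250 pairs counted in this class, which 226 reactions make up, the same change of level moves a barrier by 9.1 kcal/mol in the median and a pair's gap by 0.4 kcal/mol, sizes without sign; eight of ten gaps move by 0.8 kcal/mol or less; the order that is called at B3LYP-D3(BJ)/def2-SVP, in 136 pairs, stands at ωB97M-V/def2-TZVP in 101, is turned round in none and is too close to call in 35; this pair is among those counted.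

Where a further pair of the class comes in, what the gap is at B3LYP-D3(BJ)/def2-SVP serves as the estimate at ωB97M-V/def2-TZVP, and 0.8 kcal/mol is what eight of ten keep within; a single barrier is another matter: its median move, 9.1 kcal/mol, is at least twice the gap's, 0.4 kcal/mol; what is counted is how the change of level carries through a pair, not the error of either level.

This pair's own move of the gap, 1.3 kcal/mol, lies beyond the 0.8 kcal/mol of eight in ten; the order of the two is called at B3LYP-D3(BJ)/def2-SVP and too close to call at ωB97M-V/def2-TZVP.

How often such an estimate holds was counted on some computed cases of the class; for further cases it may hold less often.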